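The reaction `CC(C)[C:1](=[CH2:6])[CH2:3][S@@:9](C)=[O:4]>>CC(C)[C:1]([CH2:6][O:4][S:9]C)=[CH2:3]` makes one bond, C6-O4, which joins the oxygen on sulfur to the far end of the allyl unit, and breaks one, C3-S9, which cuts that sulfur away from its allylic carbon. The reactant is a sulfoxide: S9 is a stereocentre as drawn and carries a methyl group, the oxygen O4 and the methylene carbon C3. C3 is attached to C1, the middle carbon of the allyl unit, and C1 bears an isopropyl group and a double bond to the methylene end C6. The reacting atoms C1, C3, S9, O4 and C6 form a ring of five atoms at the transition state. C1-C3 rises to a double bond, C6-C1 drops to a single bond, and S9-O4 drops to a single bond. The product is a sulfenate ester, in which O4 now bears C6 and S9, and C3 is a methylene end on C1.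

A card (a summary in numbers, counted over reactions of one class) of this reaction's class rests on 32 reactions that we have computed ourselves; each is, as drawn, a [2,3]-sigmatropic rearrangement of an allylic sulfoxide or selenoxide (the Mislow-Evans type); these reactions all start from allyl methyl sulfoxide, an allyl methyl sulfoxide with a group on the middle carbon, an (E) group on the far end carbon or two methyl groups on the far end carbon of the allyl part, or a sulfoxide with an unsubstituted allyl group and a carbon group other than methyl on sulfur; they have 6 to 11 non-hydrogen atoms in all. The level is ωB97M-V/def2-TZVP//B3LYP-D3(BJ)/def2-SVP in the gas phase, the energies are electronic, and a barrier counts from the minimum at the reactant end of the path. Eight of ten barriers of the card lie between 23.8 kcal/mol and 28.6 kcal/mol; the median is 25.6 kcal/mol. How far the median of the others carries as an estimate, the members show: left out in turn and given it, they are missed by 1.6 kcal/mol on the mean; for 75% of them it lies within two kcal/mol. Estimated from the other members alone, this reaction's barrier is 25.6 kcal/mol. This reaction's barrier from the calculation itself is 27.7 kcal/mol. Among the card's barriers this one lies inside the span that holds eight of ten. The estimate missed by 2.1 kcal/mol, too low; that is larger than the card's mean error of 1.6 kcal/mol. At the saddle point, for C6-O4 eight of ten of the card's reactions have 2.02 Å to 2.12 Å, the card estimates 2.07 Å, and the calculation gives 2.10 Å; for C3-S9 eight of ten of the card's reactions have 2.42 Å to 2.54 Å, the card estimates 2.48 Å, and the calculation gives 2.50 Å.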